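`C[n:3]1[n:1][n:6][c:2](-c2ccc(C3CCC3)cc2)[n:9]1`

What has to happen to the bonds when this ring gives off dinitrogen, and how high is the barrier?

Begin with the bonds: C2-N6 and N3-N1 are the two that break in `C[n:3]1[n:1][n:6][c:2](-c2ccc(C3CCC3)cc2)[n:9]1>>C[N-:3][N+:9]#[C:2]c1ccc(C2CCC2)cc1.[N:1]#[N:6]`, and no bond forms between atoms that were unconnected.

Now read the left side atom by atom. The starting molecule `C[n:3]1[n:1][n:6][c:2](-c2ccc(C3CCC3)cc2)[n:9]1` has a five-membered ring of four nitrogens and one carbon. Going round it, N3 carries the methyl group and is bonded to N1, N1 is bonded to N6, N6 to C2, C2 to N9, and N9 closes the ring back to N3. C2 also carries a six-membered aryl ring, whose para position bears a cyclobutyl group.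

Next, cut the two bonds in your head. Each of the two atoms that leave is tied to the rest of the ring by one bond: N1 through N3-N1 and N6 through C2-N6. Their neighbour in the ring is each other, and this pair departs as `[N:1]#[N:6]`, drawn with a triple bond between N1 and N6.

Count the nitrogens: four stand in the ring, two leave, and two stay. The two that stay are N3 and N9, bonded to each other on both sides of the arrow. What remains is an open chain with N9 between N3 and C2, drawn as `C[N-:3][N+:9]#[C:2]c1ccc(C2CCC2)cc1`. That drawing has a triple bond between C2 and N9, a positive charge on N9 and a negative charge on N3, which still bears the methyl group. The aryl ring and the cyclobutyl group are drawn alike on both sides of the arrow. Two ring bonds break, so the ring comes apart into two fragments.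

The drawing gives the two ends of the step, and one saddle point stands between them. Its height is the next question.

Energies are electronic, at B3LYP-D3(BJ)/def2-SVP; the barrier is counted from the minimum at the reactant end of the path; each number in a solvent rests on single points at the gas-phase geometries and is set against the gas phase; 0.5 kcal/mol or less counts as about the same.

The calculation finds a barrier of 44.0 kcal/mol in the gas phase for this step.

In acetonitrile the conductor-like model raises the barrier by 3.2 kcal/mol and SMD raises it by 4.4 kcal/mol.

In toluene the conductor-like model raises the barrier by 1.8 kcal/mol and SMD raises it by 2.7 kcal/mol.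

Acetonitrile leaves the barrier 1.4 kcal/mol above where toluene leaves it, both in the conductor-like model.

By charge is meant the IAO charge.

The labelled atoms are the five ring atoms as drawn, N1, N3, N6, N9 and C2, and at them C2-N6 and N3-N1 break, and C2-N9 and N1-N6 are the bonds drawn triple in the products.

Signs aside, the labelled atoms bear 0.50 e less charge at the transition state than at the reactant end of the path.

In every 100 steps computed alike whose labelled atoms bear over 0.10 e less charge, signs aside, at the transition state, acetonitrile in the conductor-like model lowers the barrier in 31, raises it in 34 and leaves it about the same in 35: this step belongs to the 34 with the higher barrier; in SMD acetonitrile raises this step's barrier.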